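`CC(=O)[N-:9][N+:8](C)=[CH2:5].CC(=O)N[CH:6]=[CH2:4]`

An acetyl group on N9, a methyl group on N8 and an acetamido group on C6 stand at the reacting atoms of `CC(=O)[N-:9][N+:8](C)=[CH2:5].CC(=O)N[CH:6]=[CH2:4]>>CC(=O)N[C@H:6]1[N:9](C(C)=O)[N:8](C)[CH2:5][CH2:4]1`. As drawn, from left to right, this step is a 1,3-dipolar cycloaddition of an azomethine imine to an alkene. The azomethine imine `[CH2:5]=[N+:8](C)[N-:9]C(C)=O` has a dipole that runs over C5, N8 and N9. C5 is a methylene end, joined by a double bond to N8, which bears the formal positive charge. N9 is joined to N8 by a single bond and bears the formal negative charge. The alkene `[CH2:4]=[CH:6]NC(C)=O` has its double bond between C6, which holds one hydrogen and the amide nitrogen, and C4, a methylene end. The product `CC(=O)N[C@@H:6]1[CH2:4][CH2:5][N:8](C)[N:9]1C(C)=O` is a saturated five-membered ring with two neighbouring nitrogens and no formal charges. Its ring atoms run C6, N9, N8, C5, C4. C5-C4 forms and N9-C6 forms, and these two new bonds join the ends of the dipole to the ends of the alkene. C5-N8 drops to a single bond, and C4-C6 drops to a single bond. No pair of atoms loses its bond outright. C6 becomes a stereocentre, drawn as a single configuration. A reaction energy is the difference between the separate, relaxed molecules of the two sides; both levels are run on one set of geometries, from B3LYP-D3(BJ)/def2-SVP; the comparison is of electronic energies in the gas phase. At B3LYP-D3(BJ)/def2-SVP this step's reaction energy is -48.9 kcal/mol; at B3LYP-D3(BJ)/def2-TZVP it is -39.9 kcal/mol: the reaction energy shifts by +9.0 kcal/mol. Over 238 counted steps of this class, shifts run from +8.0 kcal/mol to +10.1 kcal/mol in eight cases of ten, with a median of +8.8 kcal/mol; among those counted, this step lies inside that span. For a further step in this class, add 8.8 kcal/mol to the value at B3LYP-D3(BJ)/def2-SVP, and the result estimates that step's reaction energy at B3LYP-D3(BJ)/def2-TZVP, give or take 1.3 kcal/mol, that span's farthest reach from its median; the margin is on the shift between the two levels alone, not on how accurate either level is. Applied to this step, the rule turns -48.9 kcal/mol into -40.1 kcal/mol (plus 8.8 kcal/mol), where B3LYP-D3(BJ)/def2-TZVP gives -39.9 kcal/mol; the two values lie 0.2 kcal/mol apart, inside the margin.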